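Which bonds have to be made, and which of those already present have to give way? The whole step stands in `Fc1c(F)c(F)c([N:8]=[N+:4]=[N-:9])c(F)c1F.O=C1OC[CH:5]=[CH:1]1>>O=C1OC[C@@H:5]2[N:9]=[N:4][N:8](c3c(F)c(F)c(F)c(F)c3F)[C@H:1]12`. N8-C1 and N9-C5 are the two new bonds. N8 is the azide nitrogen that carries the ring with five fluorine atoms, and N9 is the terminal nitrogen at the far end of the azide. C1 is bonded to the carbonyl carbon of the unsaturated ring, while C5 is bonded to its methylene carbon. Among the bonds already there, C1-C5 drops to a single bond, and N8-N4 drops to a single bond as well. At the transition state the reacting atoms form a ring of five atoms.

The step drawn here, read from left to right, is a 1,3-dipolar cycloaddition of an azide to an alkene.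

What has to be known before anyone quotes a barrier for this step? Which kind of energy is meant? Counted from where? How far apart do the kinds lie for this one saddle point? To fix the terms, here the level is ωB97M-V/def2-TZVP//B3LYP-D3(BJ)/def2-SVP in the gas phase, energies are told in electronic energy and a barrier is measured from the separated molecules, save where something else is named.

On that footing the step faces a barrier that comes to 16.9 kcal/mol above the separated molecules, in electronic energy at ωB97M-V/def2-TZVP//B3LYP-D3(BJ)/def2-SVP in the gas phase.

Is a bare electronic energy the number to quote? Zero-point energy is the next thing to ask about, and the calculation arrives at a barrier that comes to 18.3 kcal/mol above the separated molecules, in electronic energy with zero-point energy at ωB97M-V/def2-TZVP//B3LYP-D3(BJ)/def2-SVP in the gas phase. At B3LYP-D3(BJ)/def2-SVP in the gas phase, electronic energy with zero-point energy in place of electronic energy raises the barrier, counted from the separated molecules, by 1.4 kcal/mol.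

What does the next kind of energy do to the picture? The step now shows a barrier that comes to 17.7 kcal/mol above the separated molecules, in enthalpy at ωB97M-V/def2-TZVP//B3LYP-D3(BJ)/def2-SVP in the gas phase. At B3LYP-D3(BJ)/def2-SVP in the gas phase, enthalpy in place of electronic energy moves the barrier, counted from the separated molecules, by 0.8 kcal/mol: the two values count as about the same.

That leaves the quantity most often meant by the word barrier, and a sceptic asks what it actually is. The free energy of activation is the difference in Gibbs free energy between the saddle point and the separated reactants, the quantity that enters a rate expression.

The harmonic treatment brings a barrier that comes to 31.4 kcal/mol above the separated molecules, in free energy (harmonic, 1 atm) at ωB97M-V/def2-TZVP//B3LYP-D3(BJ)/def2-SVP in the gas phase. At B3LYP-D3(BJ)/def2-SVP in the gas phase, free energy (harmonic, 1 atm) in place of electronic energy raises the barrier, counted from the separated molecules, by 14.5 kcal/mol.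

Does the handling of the low modes matter here? Their treatment after Grimme brings a barrier that comes to 32.5 kcal/mol above the separated molecules, in free energy (low modes after Grimme, 1 atm) at ωB97M-V/def2-TZVP//B3LYP-D3(BJ)/def2-SVP in the gas phase.

Does the choice of standard state matter as well? With the harmonic treatment the calculation arrives at a barrier that comes to 29.5 kcal/mol above the separated molecules, in free energy (harmonic, 1 M) at ωB97M-V/def2-TZVP//B3LYP-D3(BJ)/def2-SVP in the gas phase. With the low modes after Grimme, the same change of standard state brings a barrier that comes to 30.6 kcal/mol above the separated molecules, in free energy (low modes after Grimme, 1 M) at ωB97M-V/def2-TZVP//B3LYP-D3(BJ)/def2-SVP in the gas phase.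

Where does the step lead once the saddle point is passed?

The step shows a -12.2 kcal/mol reaction energy between the minima at the two ends of the path, in electronic energy at B3LYP-D3(BJ)/def2-SVP in the gas phase.

It shows a -18.6 kcal/mol reaction energy between the minima at the two ends of the path, in electronic energy at ωB97M-V/def2-TZVP//B3LYP-D3(BJ)/def2-SVP in the gas phase.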